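The question is which bonds change, and between which atoms, in the step `c1ccc([C:9](=[O:3])[N-:8][N+:6]#[C:7]c2ccncc2)cc1>>c1ccc(-[c:9]2[o:3][c:7](-c3ccncc3)[n:6][n:8]2)cc1`, and what computed barrier this step carries. The step drawn here, read from left to right, is a ring closure of an N-acyl nitrile imine to a 1,3,4-oxadiazole. C7, the carbon that receives the new bond, carries a pyridine ring, attached through the ring carbon opposite the pyridine nitrogen, and its one other neighbour in the reactant is N6. O3 is the carbonyl oxygen on C9, and C9 also bears a phenyl ring and N8. In the reactant, N6 has a formal positive charge and a triple bond to C7, while N8, joined to both N6 and C9, has a formal negative charge. The reactant is an open chain of five atoms running from O3 over C9, N8 and N6 to C7, with O3 and C7 as its two ends. The one bond drawn as new is C7-O3, which joins these ends and closes a five-membered ring. Reactant and product are isomers, and the product has no formal charges. Written with localised bonds, the ring holds two carbon-nitrogen double bonds. C9-O3 drops to a single bond. N8-C9 rises to a double bond. C7-N6, drawn triple in the reactant, drops to a double bond.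

All barriers rest on electronic energies from B3LYP-D3(BJ)/def2-SVP; barriers are heights above the reactant at its lowest located minimum; nothing was optimised in a solvent model: the gas-phase geometries are kept, and the energy in such a model is computed on them as they are. This step's barrier is 6.3 kcal/mol in the gas phase and 7.2 kcal/mol in a conductor-like polarizable continuum model of toluene, and the shift is +0.9 kcal/mol. With 134 steps of this class counted, the shift of the barrier has +0.8 kcal/mol as its median and +0.3 kcal/mol to +1.0 kcal/mol as the span of eight in ten; this step is one of the counted; it lies within that span. As for a further step of this class, to get the barrier in the conductor-like model of toluene, add 0.8 kcal/mol to the one in the gas phase, plus or minus 0.5 kcal/mol, the farthest that the span runs from its median; such a margin leaves the continuum model's own error aside; at 0.5 kcal/mol the margin is over half of the median's 0.8 kcal/mol: the rule says which way the barrier shifts rather than how far. Carried out on this step, the rule gives 6.3 kcal/mol plus 0.8 kcal/mol, that is 7.1 kcal/mol, beside 7.2 kcal/mol computed in the conductor-like model of toluene; the two lie 0.1 kcal/mol apart, inside the margin; the barrier in the gas phase, left as it is, lies 0.9 kcal/mol from the value computed in the conductor-like model of toluene.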